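Let us begin with what the forecaster can see: the structures, the bonds that change and the question asked, with no number of the calculation in view. On the board we write the step as drawn: `c1cccc2c1cc(C#CCCC#Cc1cc3ccccc3nc1)c[n:9]2.C=C[CH2:6][Br:4]>>n1c2c(cccc2)cc(c1)C#CCCC#Cc1cc2c([n+:9](c1)[CH2:6]C=C)cccc2.[Br-:4]`. In kind, the step is a substitution of halide by the ring nitrogen of a pyridine-type ring. In the drawing, N9-C6 forms and C6-Br4 breaks. C6 is the methylene carbon between the double bond and Br4. The product carries a formal positive charge on N9, beside a bromide anion. The other ring nitrogen of the substrate bears no new bond in the product.

The forecaster reasoned that a neutral pair would have to turn into an ion pair, and it judged this charge separation the main cost. It expected the bromide to stay close to the cation, and it thought that attraction the only stabilisation on offer. The forecaster argued that the allyl group should help through its double bond, and it counted bromide a good leaving group. It reasoned that the ring nitrogen should be a reasonable nucleophile, while it expected the alkynyl substituent and the neighbouring benzo hydrogen to work slightly against it. The forecaster concluded that these factors would fix one figure for the barrier. For the transition state it expected C6-Br4 to be stretched beyond its normal length, and it expected N9-C6 to be fairly advanced.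

Now we turn to the calculation. The source of the structures and energies is OrbMol v2 (a neural network potential). One convention for what comes next: values are gas-phase electronic energy, counted from the two partners' complex, unless noted.

How high is the step? On the board goes a barrier that comes to 31.6 kcal/mol. The blind guess of 21.0 kcal/mol for the barrier lay 10.6 kcal/mol too low. A single starting conformer lies behind the barrier.

Next comes the picture at the transition state. The charges and the Wiberg bond orders stem from GFN2-xTB. At C6 we read N9-C6-Br4 at 167° at the saddle. The two changing bonds carry a bond order of 0.40 for N9-C6 at the saddle and a bond order of 0.42 for C6-Br4.

Turning to the new bond, the product has N9-C6 at 1.47 Å at the product end of the path, and the computed saddle point has N9-C6 at 1.93 Å in the transition structure. The guess of 2.02 Å for N9-C6 lay 0.09 Å too long.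

The bond to bromine remains, with C6-Br4 at 1.96 Å at the path's start and C6-Br4 measuring 2.57 Å at the transition state. The forecast of 2.48 Å for C6-Br4 came out 0.09 Å too short. The potential mimics ωB97M-V/def2-TZVPD.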